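The bonds to be made and broken can be read from the labels of `C[N-:5][N+:7]#[C:9]C(F)(F)F.O=C(C(F)(F)F)[CH:2]=[CH2:8]>>C[N:5]1[N:7]=[C:9](C(F)(F)F)[C@H:2](C(=O)C(F)(F)F)[CH2:8]1`. As drawn, from left to right, this step is a 1,3-dipolar cycloaddition of a nitrile imine to an alkene. Two bonds form, C9-C2 and N5-C8, and no bond breaks outright. C9-N7 drops from a triple to a double bond, and C2-C8 drops to a single bond. The nitrile imine `C[N-:5][N+:7]#[C:9]C(F)(F)F` bears a methyl group on N5, which carries the formal negative charge. N5 is joined to N7, which carries the formal positive charge, and N7 is triple-bonded to C9. C9 bears a trifluoromethyl group and no hydrogen. The alkene `O=C(C(F)(F)F)[CH:2]=[CH2:8]` has its double bond between C2 and C8. C8 is a methylene end with two hydrogens, and C2 bears one hydrogen and a ketone carbonyl, whose carbon carries a second trifluoromethyl group. Each new bond joins an end of the nitrile imine to an end of the alkene: the carbon end C9 bonds to C2, the alkene carbon with the ketone, and the nitrogen end N5 bonds to the methylene carbon C8. The methyl group, both trifluoromethyl groups and the ketone carbonyl stay as drawn. The product `C[N:5]1[N:7]=[C:9](C(F)(F)F)[C@H:2](C(=O)C(F)(F)F)[CH2:8]1` holds a new five-membered ring of N5, N7, C9, C2 and C8, with no formal charge on either nitrogen. C9 now bears a double bond to N7, and C2 is a stereocentre, drawn with one configuration, that carries the ketone and one hydrogen. Counted from the complex of the two partners: electronic energies, gas phase, geometries from B3LYP-D3(BJ)/def2-SVP throughout. From the separated molecules this step's barrier at B3LYP-D3(BJ)/def2-SVP reads -2.0 kcal/mol: the minus sign means that the saddle point lies below them; they first bind to a complex 6.7 kcal/mol below them, and from that complex the barriers here are counted. One caution: in a basis of this size each partner borrows the other's basis functions once the two are close, which lowers the complex and the transition state by a few kcal/mol against the separated molecules (basis-set superposition). Between B3LYP-D3(BJ)/def2-SVP and ωB97M-V/def2-TZVP this step's barrier moves by +2.8 kcal/mol: from 4.7 kcal/mol to 7.5 kcal/mol. For that change the class's median is +1.8 kcal/mol over 285 steps computed alike; eight of ten lie between +0.5 kcal/mol and +3.1 kcal/mol; this step lies inside that span. Add the class's median to a barrier at B3LYP-D3(BJ)/def2-SVP: in eight of ten or more of these steps the sum lay within 1.3 kcal/mol of the barrier at ωB97M-V/def2-TZVP; on a next step of the class allow for as much. For this step too the sum came within the allowance: 6.5 kcal/mol, 1.0 kcal/mol from its barrier at ωB97M-V/def2-TZVP; without the median added the miss is 2.8 kcal/mol; this step is itself among the 285 steps counted.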